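`O=[c:8]1[o:3][n:1][c:7](-[c:4]2ccc(-c3ccccc3)nc2)[o:5]1>>O=[C:8]=[O:3].c1ccc(-c2cc[c:4]([N:1]=[C:7]=[O:5])cn2)cc1`

`CC(C)(C)Oc1cc[c:4](-[c:7]2[n:1][o:3][c:8](=O)[o:5]2)cn1>>CC(C)(C)Oc1cc[c:4]([N:1]=[C:7]=[O:5])cn1.O=[C:8]=[O:3]`

The pair shown is made of two reactions of a single class: each time, from left to right as drawn, a loss of carbon dioxide from a dioxazolone to an isocyanate (the Lossen type).

Both reactions start from the same five-membered dioxazolone ring, made of C7, O5, C8, O3 and N1, with a carbonyl oxygen on C8, and in both C7 carries a pyridine ring through its carbon C4. So the left-hand side is one molecule, in the phenyl member and in the tert-butoxy member alike. The right-hand side of each holds two molecules: carbon dioxide, built from C8, O3 and the carbonyl oxygen, and an isocyanate, in which the pyridine ring is attached through C4 to N1, and N1, C7 and O5 form the isocyanate chain. Reading across, one bond is new on the right: C4-N1 forms. Three bonds are gone: C4-C7 breaks, N1-O3 breaks and C8-O5 breaks. Two bonds that remain are drawn single on the left and double on the right: C7-O5 rises to a double bond, and O3-C8 rises to a double bond. The one thing that differs between the members is the group on the pyridine ring. The phenyl member has a phenyl group there, joined through a carbon-carbon bond; the tert-butoxy member has a tert-butoxy group, joined through its oxygen. In both, on each side of the reaction, it stands on the ring carbon opposite C4, next to the pyridine nitrogen. That places it further off: on none of the atoms whose bonds change, and next to none of them.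

For both members the reaction energy is taken between the separate, relaxed molecules of the two sides, right-hand side less left-hand side; structures are not part of the comparison: reactants and products are those optimised at B3LYP-D3(BJ)/def2-SVP for both levels; two reaction energies within 1.0 kcal/mol of each other are too close to call; otherwise the more negative one is named as the lower; what is compared throughout is the electronic reaction energy in the gas phase.

At B3LYP/def2-SVP the reaction energy of the phenyl member is -44.8 kcal/mol and that of the tert-butoxy member -42.8 kcal/mol: the phenyl member is lower in reaction energy by 2.0 kcal/mol.

The phenyl member's reaction energy at B3LYP-D3(BJ)/def2-SVP amounts to -41.3 kcal/mol, the tert-butoxy member's to -39.3 kcal/mol: the phenyl member is lower in reaction energy by 2.0 kcal/mol.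

The difference, the tert-butoxy member's reaction energy less the phenyl member's, is what a formal exchange would cost or give: the tert-butoxy member's reaction forwards together with the phenyl member's backwards.

The shifts from B3LYP/def2-SVP to B3LYP-D3(BJ)/def2-SVP are +3.5 kcal/mol (the phenyl member) and +3.5 kcal/mol (the tert-butoxy member); the difference is +2.0 kcal/mol both times: unchanged to the tenth.

In this class, where 269 pairs of 190 reactions are counted, a pair's difference changes by a median of 0.1 kcal/mol, against 3.5 kcal/mol for a reaction energy alone, both as sizes; in eight pairs out of ten the change is 0.3 kcal/mol or less; ranking is possible at B3LYP/def2-SVP for 106 pairs: at B3LYP-D3(BJ)/def2-SVP the ranking comes out the same in 96, opposite in none, too close to call in 10; the pairs counted for the class include this pair.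

On a further pair from this class, no correction is applied: the difference at B3LYP/def2-SVP is taken over at B3LYP-D3(BJ)/def2-SVP, and eight times out of ten that misses by 0.3 kcal/mol or less; the ranking is kept in 96 of 106 ranked pairs; single reaction energies are shifted at least twice as much, 3.5 kcal/mol against 0.1 kcal/mol in the median; the 0.3 kcal/mol reflects how the differences scatter, not how accurate either level is.

The rule holds exactly here: the difference is the same to the tenth at both settings; the phenyl member stays the lower member, at B3LYP/def2-SVP and at B3LYP-D3(BJ)/def2-SVP.

How often such an estimate holds was counted on some computed cases of the class; for further cases it may hold less often.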